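The question is how high the barrier of `C[Se@:9](=[O:2])[C:1](C)(C(C(F)F)C(F)F)[CH3:6]>>C[Se:9][OH:2].C[C:1](C(C(F)F)C(F)F)=[CH2:6]` stands and what its transition state looks like.

At first sight the forecaster thought that O2 would take H6 from C6 in one compact cyclic transition state while C1-Se9 would break. As drawn, from left to right, this step is a selenoxide syn elimination.

The drawn structures give the atoms their places. Se9 carries a methyl group and O2. C1 is bonded to Se9, to a methyl group, to the methyl carbon C6 that bears H6, and to a carbon with two difluoromethyl groups. In the step H6-O2 forms, H6-C6 breaks, C1-Se9 breaks, Se9-O2 drops to a single bond, and C6-C1 rises to a double bond. The two products are `C[Se]O` and `C=C(C)C(C(F)F)C(F)F`.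

The forecaster expected an easy step, since the C1-Se9 bond should be long and weak. It reasoned that selenium would readily accept the drop in its coordination. The forecaster thought that coupling the hydrogen transfer to the bond cleavage would keep charge separation small. It argued that the loss of selenium from the fully substituted C1 should lower the barrier somewhat. Against this, the forecaster reasoned that H6 would be an unactivated hydrogen with no extra acidity. It judged the fluorines too remote to help directly, and it expected their inductive pull to disfavor charge at C1 slightly. From that balance the forecaster inferred a figure for the barrier. For the geometry, the forecaster expected a clearly stretched C1-Se9 bond and an extended H6-C6 bond. It concluded that the transition state would be central.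

Now the calculation. The saddle point of this step has a single imaginary frequency of 877i cm-1, and the path has a single stage. The four atoms of the reacting edge, H6, C6, C1 and Se9, define an angle H6-C6-C1-Se9 of 11° at the transition state.

Energies come next. Unless something else is named, an energy here is an enthalpy at ωB97M-V/def2-TZVP on geometries from B3LYP-D3(BJ)/def2-SVP in the gas phase and a barrier is counted from the reactant at its lowest located minimum. For the height of the step, the calculation gives a 21.2 kcal/mol barrier above the reactant at its lowest located minimum, in enthalpy at ωB97M-V/def2-TZVP//B3LYP-D3(BJ)/def2-SVP in the gas phase. The blind forecast of 23.0 kcal/mol for the barrier in enthalpy above the reactant at its lowest located minimum at ωB97M-V/def2-TZVP//B3LYP-D3(BJ)/def2-SVP in the gas phase was 1.8 kcal/mol too high, which counts as a hit. Across the whole step there is a -3.1 kcal/mol reaction energy between the separate, relaxed molecules of the two sides, in enthalpy at ωB97M-V/def2-TZVP//B3LYP-D3(BJ)/def2-SVP in the gas phase.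

The carbon-hydrogen bond is the next thing to look at. The optimised path has H6-C6 measuring 1.10 Å at the reactant end of the path and H6-C6 measuring 1.29 Å at the transition state. The forecast of 1.35 Å for H6-C6 was 0.06 Å too long, which counts as a hit.

On to the carbon-selenium bond, where the computed path shows C1-Se9 measuring 2.08 Å at the reactant end of the path and C1-Se9 measuring 2.60 Å at the transition state. The forecast of 2.45 Å for C1-Se9 was 0.15 Å too short, which counts as a hit.

The oxygen side of the hydrogen transfer completes the geometry, with H6-O2 measuring 1.33 Å and H6-O2 measuring 0.97 Å at the product end of the path.

The motion across the saddle point can be read from the imaginary mode. Of the stretching of the three forming and breaking bonds in the imaginary mode, H6-O2 makes up 57%. Of the stretching of the three forming and breaking bonds in the imaginary mode, H6-C6 makes up 43%. Of the stretching of the three forming and breaking bonds in the imaginary mode, C1-Se9 makes up 1%.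

How far have the bonds come at this point? Bond orders are Wiberg bond orders in the IAO basis and charges are IAO charges, at B3LYP-D3(BJ)/def2-SVP. The saddle point carries H6-C6 with a bond order of 0.54 at the transition state, C1-Se9 with a bond order of 0.40 and H6-O2 with a bond order of 0.36. Alongside these stands C6-C1 with a bond order of 1.30. H6-O2 stands at 43% of its change in bond order. H6-C6 stands at 44% of its change in bond order. C1-Se9 stands at 48% of its change in bond order. The three forming and breaking bonds have made 45% of their change in bond order on average. The same structure has a synchronicity of 0.96 at the transition state. The blind forecast that the transition state would be central holds: this is a central transition state.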